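Student: What does the methyl radical do to this substrate, and how hard is that step?

Tutor: Let's begin with the drawing, `CC(c1cnn2c1nc([cH:9][c:8]2NCc1ccccc1)NC[C@H]1NC[C@@H](C1)O)C.[CH3:3]>>c1(C(C)C)c2N=C(NC[C@H]3NC[C@H](O)C3)[C@@H:9]([CH3:3])[C:8](n2nc1)NCc1ccccc1`. Look at C9 first. It carries one hydrogen and sits in the six-membered ring. Its neighbour C8 carries the benzylamino group and is bonded to a ring nitrogen. The neighbour on the other side carries the amino side chain. In kind, the step is an addition of a small carbon radical to a ring carbon of a six-membered aromatic ring. One bond forms, C9-C3, and C8-C9 becomes single.

Now for what one might reason from the structures alone. The forecaster reasoned that the cost of disturbing the six-membered ring would be partial because the pyrazole ring should stay intact. It expected little polar help from the methyl radical. The forecaster argued that the main driving force would be the stability of the new radical at C8, with the lone pairs of both nitrogens delocalising the spin. It concluded that the intrinsic barrier should be low. Joining two separate species was expected to add a heavy entropy cost to the free energy. The forecaster pictured an early transition state with a long forming bond.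

So, what does the transition state look like? The computation shows C9-C3 at 2.14 Å in the transition state and C8-C9 measuring 1.40 Å at the saddle. On the forming bond, the guess of 2.30 Å for C9-C3 came out 0.16 Å too long. The same ring bond appears with C8-C9 at 1.37 Å in the path's first minimum and C8-C9 measuring 1.50 Å at the path's end.

Now, how high is the step? The origin of geometries and energies is a neural network potential named OrbMol v2. Energies are gas-phase free energy (Grimme's treatment of low modes, 298 K, 1 atm), counted from the separated molecules. The step has a 19.8 kcal/mol barrier. The blind guess of 16.0 kcal/mol for the barrier was 3.8 kcal/mol too low. The balance of the step is a -1.3 kcal/mol reaction energy, between the separate, relaxed molecules of both sides. The path began from a single starting conformer. The potential was fitted to ωB97M-V in def2-TZVPD. A shift fitted to DFT on related steps raised the energy of the separated reactants by four tenths of a kcal/mol.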